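In `C[N-:8][N+:7]#[C:5]C1CCC1.c1csc([CH:1]=[O:6])c1>>C[N:8]1[N:7]=[C:5](C2CCC2)[O:6][C@H:1]1c1cccs1`, a methyl group sits on N8, a cyclobutane ring sits on C5, and a thiophene ring and a hydrogen sit on C1. Partner A is `C[N-:8][N+:7]#[C:5]C1CCC1`, which bears C5, N7 and N8, and partner B is `[O:6]=[CH:1]c1cccs1`, which bears C1 and O6. The step drawn here, read from left to right, is a 1,3-dipolar cycloaddition of a nitrile imine to a carbonyl group. N8, N7 and C5 make up a chain, with a formal negative charge on N8 and a formal positive charge on N7, whereas the product carries no formal charges. C1 and O6 are the two atoms of the carbonyl group. Two bonds form, C5-O6 and N8-C1, and they close a five-membered ring of C1, O6, C5, N7 and N8. C5-N7, drawn triple in partner A, is drawn double in the product, and O6-C1 drops to a single bond.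

For the bonds and atoms discussed here, by bond order is meant the Wiberg bond order in the IAO basis, by charge the IAO charge, at B3LYP-D3(BJ)/def2-SVP. The drawing leaves several matters open. How far have C5-O6 and N8-C1 come at the saddle point? Do they close within a single stage of the path? Which partner gives electrons to the other, and what does it cost to bend each partner into shape? How high is the barrier, and where does the step end?

The saddle point, which has a single imaginary frequency of 311i cm-1, shows lengths of 2.14 Å for C5-O6 and 2.12 Å for N8-C1 at the transition state. The closed ring has C5-O6 measuring 1.37 Å at the product end of the path and N8-C1 measuring 1.46 Å. In terms of bonding, C5-O6 stands at 21% of its change in bond order at the transition state, and N8-C1 stands at 33% of its change in bond order. The bonds already present in the partners show a bond order of 2.17 for C5-N7, a bond order of 1.53 for O6-C1 and a bond order of 1.32 for N8-N7. Where does this structure lie between the two ends? This is an early transition state. As for the course of the ring closure, the path has a single stage.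

Next comes the direction of electron flow. Partner A has given up 0.23 e of charge at the transition state, and partner B has taken up 0.23 e of charge at the transition state. The frontier orbitals of the two partners can be compared in both directions: the gap from the HOMO of partner A to the LUMO of partner B at B3LYP-D3(BJ)/def2-SVP, 3.6 eV, is smaller than the gap from the HOMO of partner B to the LUMO of partner A at B3LYP-D3(BJ)/def2-SVP, 6.8 eV.

The remaining questions concern energy. What follows is electronic energy at ωB97M-V/def2-TZVP on geometries from B3LYP-D3(BJ)/def2-SVP in the gas phase, with each barrier counted from the complex of the two partners, wherever nothing else is named. Bending the two partners into their saddle-point shapes carries a separate cost for each, and the electronic distortion energy of partner B at B3LYP-D3(BJ)/def2-SVP in the gas phase, 6.1 kcal/mol, is smaller than that of partner A, 16.8 kcal/mol. The contact between the bent partners brings an electronic interaction energy of -24.8 kcal/mol between the two distorted partners at the transition state at B3LYP-D3(BJ)/def2-SVP in the gas phase. For the climb from the complex, the calculation gives a barrier of 8.3 kcal/mol in electronic energy above the complex of the two partners at ωB97M-V/def2-TZVP//B3LYP-D3(BJ)/def2-SVP in the gas phase. The step ends in the ring with a reaction energy that comes to -51.6 kcal/mol in electronic energy between the minima at the two ends of the path at ωB97M-V/def2-TZVP//B3LYP-D3(BJ)/def2-SVP in the gas phase.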